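Look at what has to be made and broken in `COC/[CH:3]=[CH:1]/[CH2:8][O:5][C:4](N(C)C)=[S:2]>>COC[C@H:3]([CH:1]=[CH2:8])[S:2][C:4](N(C)C)=[O:5]`: S2-C3 forms and O5-C8 breaks. As drawn, from left to right, this step is a [3,3] rearrangement of an O-allylic thiono compound to the S-allylic thiolo compound, drawn as one step. Walk round the atoms involved: S2, C4, O5, C8, C1, C3, and back to S2 across the new bond. That is a ring of six atoms. At the saddle point those six atoms lie roughly as in the chair form of cyclohexane.

The rest of the change can be read off the drawing as well. C4-O5 rises to a double bond and S2-C4 drops to a single bond. C1-C3 drops to a single bond and C8-C1 rises to a double bond, leaving C8 as the methylene end of a new alkene. The dimethylamino group stays on C4, and the methoxymethyl group stays on C3.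

For anyone planning to run this, the open questions are plain. How high is the climb? Where does the count of that climb begin? How far does the figure move when the structures stay put and the method changes? And where does the step end up?

For the energies that come next, unless the sentence names something else, read every energy as electronic energy at ωB97M-V/def2-TZVP on geometries from B3LYP-D3(BJ)/def2-SVP in the gas phase and every barrier as measured from the reactant at its lowest located minimum. The calculation puts this step at a barrier of 33.9 kcal/mol above the reactant at its lowest located minimum, in electronic energy at ωB97M-V/def2-TZVP//B3LYP-D3(BJ)/def2-SVP in the gas phase.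

I read a barrier the way I read a yield: I ask how it was counted. The path has a starting point of its own, the minimum at the reactant end. The same saddle point carries a barrier of 34.2 kcal/mol above the minimum at the reactant end of the path, in electronic energy at ωB97M-V/def2-TZVP//B3LYP-D3(BJ)/def2-SVP in the gas phase.

Now keep the structures and swap the method. Keeping the structures of the saddle point and of the minima on both sides as B3LYP-D3(BJ)/def2-SVP gave them, the barrier in electronic energy above the reactant at its lowest located minimum in the gas phase is 28.3 kcal/mol at B3LYP-D3(BJ)/def2-SVP, 30.0 kcal/mol at B3LYP/6-31G(d), 35.3 kcal/mol at M06-2X/def2-TZVP, 31.5 kcal/mol at PBE0-D3(BJ)/def2-SVP and 33.9 kcal/mol at ωB97M-V/def2-TZVP.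

Each of those figures can also be read as a gap from the method that built the structures. To begin with, set against B3LYP-D3(BJ)/def2-SVP, B3LYP/6-31G(d)//B3LYP-D3(BJ)/def2-SVP raises the barrier, counted from the reactant at its lowest located minimum, by 1.7 kcal/mol; both barriers are in electronic energy in the gas phase. Next, set against B3LYP-D3(BJ)/def2-SVP, PBE0-D3(BJ)/def2-SVP//B3LYP-D3(BJ)/def2-SVP raises the barrier, counted from the reactant at its lowest located minimum, by 3.2 kcal/mol; both barriers are in electronic energy in the gas phase. Then, set against B3LYP-D3(BJ)/def2-SVP, M06-2X/def2-TZVP//B3LYP-D3(BJ)/def2-SVP raises the barrier, counted from the reactant at its lowest located minimum, by 7.0 kcal/mol; both barriers are in electronic energy in the gas phase.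

That leaves the far end of the path, the S-allylic thiolo compound `[CH2:8]=[CH:1][C@@H:3](COC)[S:2][C:4](=[O:5])N(C)C`, where S2 is bonded to both C3 and C4. The method that built the structures has a reaction energy that comes to -7.5 kcal/mol between the minima at the two ends of the path, in electronic energy at B3LYP-D3(BJ)/def2-SVP in the gas phase. The step also shows a reaction energy that comes to -8.7 kcal/mol between the minima at the two ends of the path, in electronic energy at ωB97M-V/def2-TZVP//B3LYP-D3(BJ)/def2-SVP in the gas phase.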